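Let's take the bonds that have to be made and broken in this step: `CC[C:4](CC)([CH2:1]C(C)=O)[S@:3](C)=[O:8]>>CC[C:4](CC)=[CH:1]C(C)=O.C[S:3][OH:8]`. H1-O8 forms, H1-C1 breaks and C4-S3 breaks. What does that do to the carbon skeleton? Look at the right-hand side: C1-C4 rises to a double bond, S3-O8 drops to a single bond, and the fragment that held S3 on C4 leaves as a separate molecule, with the former H1 now on O8. The step drawn here, read from left to right, is a sulfoxide syn elimination.

Where do the structures come from? The saddle point and the minima on both sides were optimised at B3LYP-D3(BJ)/def2-SVP in gas phase, and every other level you meet today is a single point on those structures. The transition state has the s-cis shape: the oxygen of the carbonyl group on C1 stands on the same side of its bond to C1 as the forming double bond C1-C4.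

So what are the open questions? How high is the barrier, on which side of zero does the reaction energy lie, and how far do both numbers differ from level to level?

To begin with, unless something else is named, an energy here is an electronic energy at B3LYP-D3(BJ)/def2-SVP in the gas phase and a barrier is counted from the reactant at its lowest located minimum. The step has a barrier that comes to 14.1 kcal/mol in electronic energy above the reactant at its lowest located minimum at B3LYP-D3(BJ)/def2-SVP in the gas phase. Alongside it you have a reaction energy that comes to 8.7 kcal/mol in electronic energy between the separate, relaxed molecules of the two sides at B3LYP-D3(BJ)/def2-SVP in the gas phase.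

What about the dispersion term? At B3LYP-D3(BJ)/def2-SVP, in electronic energy, the D3(BJ) dispersion term raises the barrier, counted from the reactant at its lowest located minimum, by 1.7 kcal/mol. With that term taken away, the step has a barrier that comes to 12.4 kcal/mol in electronic energy above the reactant at its lowest located minimum at B3LYP/def2-SVP//B3LYP-D3(BJ)/def2-SVP in the gas phase. Its partner is a reaction energy that comes to -3.5 kcal/mol in electronic energy between the separate, relaxed molecules of the two sides at B3LYP/def2-SVP//B3LYP-D3(BJ)/def2-SVP in the gas phase.

Now change the basis set. You get a barrier that comes to 16.3 kcal/mol in electronic energy above the reactant at its lowest located minimum at B3LYP/6-31G(d)//B3LYP-D3(BJ)/def2-SVP in the gas phase. Write beside it a reaction energy that comes to -1.1 kcal/mol in electronic energy between the separate, relaxed molecules of the two sides at B3LYP/6-31G(d)//B3LYP-D3(BJ)/def2-SVP in the gas phase. From B3LYP-D3(BJ)/def2-SVP to B3LYP/6-31G(d)//B3LYP-D3(BJ)/def2-SVP the barrier, counted from the reactant at its lowest located minimum, rises by 2.2 kcal/mol; both barriers are in electronic energy in the gas phase.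

Next in line, the step shows a barrier that comes to 19.5 kcal/mol in electronic energy above the reactant at its lowest located minimum at PBE0-D3(BJ)/def2-TZVP//B3LYP-D3(BJ)/def2-SVP in the gas phase. The two sides are separated by a reaction energy that comes to 17.0 kcal/mol in electronic energy between the separate, relaxed molecules of the two sides at PBE0-D3(BJ)/def2-TZVP//B3LYP-D3(BJ)/def2-SVP in the gas phase. From B3LYP-D3(BJ)/def2-SVP to PBE0-D3(BJ)/def2-TZVP//B3LYP-D3(BJ)/def2-SVP the barrier, counted from the reactant at its lowest located minimum, rises by 5.4 kcal/mol; both barriers are in electronic energy in the gas phase.

What comes after that? Here you read a barrier that comes to 22.3 kcal/mol in electronic energy above the reactant at its lowest located minimum at M06-2X/def2-TZVP//B3LYP-D3(BJ)/def2-SVP in the gas phase. Note down also a reaction energy that comes to 13.2 kcal/mol in electronic energy between the separate, relaxed molecules of the two sides at M06-2X/def2-TZVP//B3LYP-D3(BJ)/def2-SVP in the gas phase. From B3LYP-D3(BJ)/def2-SVP to M06-2X/def2-TZVP//B3LYP-D3(BJ)/def2-SVP the barrier, counted from the reactant at its lowest located minimum, rises by 8.2 kcal/mol; both barriers are in electronic energy in the gas phase.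

One level remains, and it has a barrier that comes to 19.7 kcal/mol in electronic energy above the reactant at its lowest located minimum at ωB97X-D/6-311+G(d,p)//B3LYP-D3(BJ)/def2-SVP in the gas phase. With it comes a reaction energy that comes to 8.0 kcal/mol in electronic energy between the separate, relaxed molecules of the two sides at ωB97X-D/6-311+G(d,p)//B3LYP-D3(BJ)/def2-SVP in the gas phase. From B3LYP-D3(BJ)/def2-SVP to ωB97X-D/6-311+G(d,p)//B3LYP-D3(BJ)/def2-SVP the barrier, counted from the reactant at its lowest located minimum, rises by 5.6 kcal/mol; both barriers are in electronic energy in the gas phase.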